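`COC(=O)[N-:1][N+:8](C)=[CH2:6].C[C:5](CO)=[CH2:4]`

Start with what sits on the reacting atoms as drawn. N1 carries a methoxycarbonyl group and a formal negative charge. Its neighbour N8 carries a methyl group, a formal positive charge and a double bond to the bare methylene C6. In the alkene, C5 bears a methyl group and a hydroxymethyl group, while C4 is a plain methylene end. The reaction as drawn is `COC(=O)[N-:1][N+:8](C)=[CH2:6].C[C:5](CO)=[CH2:4]>>COC(=O)[N:1]1[N:8](C)[CH2:6][C@:5](C)(CO)[CH2:4]1`. As drawn, from left to right, this step is a 1,3-dipolar cycloaddition of an azomethine imine to an alkene. Two bonds form, C6-C5 and N1-C4. C6-N8 drops to a single bond, and C5-C4 drops to a single bond. The product holds a five-membered ring with two neighbouring nitrogens.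

The forecaster reasoned that the methoxycarbonyl group on N1 would dampen the dipole's reactivity. It reasoned that the new quaternary centre at C5 would raise the barrier further. The forecaster thought that a strong donor-acceptor match would be missing as well. The forecaster reasoned that trading two pi bonds for two sigma bonds would pay for the lost stabilisation of the dipole. It expected the quaternary centre to trim that gain slightly.

Energies are given in electronic energy at ωB97M-V/def2-TZVP//B3LYP-D3(BJ)/def2-SVP in the gas phase and a barrier is counted from the separated molecules, unless something else is named. For the exo transition state, the calculation gives a 9.5 kcal/mol barrier in electronic energy above the separated molecules at ωB97M-V/def2-TZVP//B3LYP-D3(BJ)/def2-SVP in the gas phase. The blind forecast of 19.5 kcal/mol for the barrier in electronic energy above the separated molecules at ωB97M-V/def2-TZVP//B3LYP-D3(BJ)/def2-SVP in the gas phase proved 10.0 kcal/mol too high.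

Now the same saddle point in other kinds of energy. With zero-point energy, the figure is an 11.1 kcal/mol barrier in electronic energy with zero-point energy above the separated molecules at ωB97M-V/def2-TZVP//B3LYP-D3(BJ)/def2-SVP in the gas phase. Enthalpy gives a 10.5 kcal/mol barrier in enthalpy above the separated molecules at ωB97M-V/def2-TZVP//B3LYP-D3(BJ)/def2-SVP in the gas phase. The free energy of activation is the free-energy gap between the separated molecules and the saddle point at a given temperature and standard state. The plain harmonic treatment gives a 24.8 kcal/mol barrier in free energy (harmonic, 1 atm) above the separated molecules at ωB97M-V/def2-TZVP//B3LYP-D3(BJ)/def2-SVP in the gas phase. Treating the low modes after Grimme gives a 25.0 kcal/mol barrier in free energy (low modes after Grimme, 1 atm) above the separated molecules at ωB97M-V/def2-TZVP//B3LYP-D3(BJ)/def2-SVP in the gas phase. Going back to the harmonic treatment with the molar standard state gives a 22.9 kcal/mol barrier in free energy (harmonic, 1 M) above the separated molecules at ωB97M-V/def2-TZVP//B3LYP-D3(BJ)/def2-SVP in the gas phase. With both the Grimme low modes and the molar standard state, a chemist planning this step reads a 23.1 kcal/mol barrier in free energy (low modes after Grimme, 1 M) above the separated molecules at ωB97M-V/def2-TZVP//B3LYP-D3(BJ)/def2-SVP in the gas phase.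

Next, keep the geometries and change the level. The barrier in electronic energy above the separated molecules in the gas phase, always with the saddle point and the minima on both sides as optimised at B3LYP-D3(BJ)/def2-SVP, comes to 2.3 kcal/mol at B3LYP-D3(BJ)/def2-SVP, 12.9 kcal/mol at B3LYP/6-31G(d), 10.7 kcal/mol at M06-2X/def2-TZVP, 8.3 kcal/mol at ωB97X-D/6-311+G(d,p) and 9.5 kcal/mol at ωB97M-V/def2-TZVP. Set against the level of the geometries, in electronic energy in the gas phase, the change from B3LYP-D3(BJ)/def2-SVP to B3LYP/6-31G(d)//B3LYP-D3(BJ)/def2-SVP raises the barrier, counted from the separated molecules, by 10.6 kcal/mol. Next in the row, in electronic energy in the gas phase, the change from B3LYP-D3(BJ)/def2-SVP to M06-2X/def2-TZVP//B3LYP-D3(BJ)/def2-SVP raises the barrier, counted from the separated molecules, by 8.4 kcal/mol. Finally, in electronic energy in the gas phase, the change from B3LYP-D3(BJ)/def2-SVP to ωB97X-D/6-311+G(d,p)//B3LYP-D3(BJ)/def2-SVP raises the barrier, counted from the separated molecules, by 6.0 kcal/mol.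

That leaves where the step leads. The step delivers a reaction energy that comes to -40.0 kcal/mol in electronic energy between the minima at the two ends of the path at ωB97M-V/def2-TZVP//B3LYP-D3(BJ)/def2-SVP in the gas phase. The path shows a reaction energy that comes to -34.9 kcal/mol in electronic energy between the minima at the two ends of the path at B3LYP-D3(BJ)/def2-SVP in the gas phase. The step also has a reaction energy that comes to -54.5 kcal/mol in electronic energy between the separate, relaxed molecules of the two sides at ωB97M-V/def2-TZVP//B3LYP-D3(BJ)/def2-SVP in the gas phase. The blind forecast of -34.0 kcal/mol for the reaction energy in electronic energy between the separate, relaxed molecules of the two sides at ωB97M-V/def2-TZVP//B3LYP-D3(BJ)/def2-SVP in the gas phase proved 20.5 kcal/mol too high.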